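`Br[c:1]1[n:7][n:3][cH:9][n:2][n:8]1.CO[C:4]#[CH:11]>>CO[C:4]1=[CH:11][C@:1]2(Br)[N:7]=[N:3][C@H:9]1[N:2]=[N:8]2`

`OC[c:1]1[n:7][n:3][cH:9][n:2][n:8]1.CO[C:4]#[CH:11]>>CO[C:4]1=[CH:11][C@:1]2(CO)[N:7]=[N:3][C@H:9]1[N:2]=[N:8]2`

The two reactions drawn here belong to one class: read from left to right, each is a Diels-Alder reaction of an azine with an alkyne.

The one change: the bromo member has a bromine atom on C1 of the azine, and the hydroxymethyl member has a hydroxymethyl group on that atom. Everything else in the two drawings is shared. The azine is a six-membered ring running C1, N7, N3, C9, N2, N8, so two carbons and four nitrogens, with a hydrogen on C9. The partner in both members is a terminal alkyne, with a methoxy group on C4 and a hydrogen on C11.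

Two new bonds: C1-C11 forms and C9-C4 forms, so the alkyne spans the ring from C1 across to C9. No bond breaks in the drawing. C11-C4 drops to a double bond. In the ring, C1-N7, C1-N8, N3-C9 and N2-C9 each drop to a single bond, while N7-N3 and N8-N2 rise to double bonds. The varied group therefore sits directly on a reacting atom: C1 takes on the bond to C11 and keeps its substituent. Each product is bicyclic, with C1 and C9 as bridgeheads linked by three two-atom bridges: N7-N3, N8-N2 and C11-C4, all double bonds. The methoxy group stays on C4.

The geometries come from the gas phase for both media; which barrier is the lower is said only for gaps over 1.0 kcal/mol; the barriers are given in electronic energy, all of them at B3LYP-D3(BJ)/def2-SVP; either member's barrier starts from the separated molecules.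

In the gas phase, the bromo member has a barrier of 12.3 kcal/mol and the hydroxymethyl member one of 9.5 kcal/mol: the hydroxymethyl member has the lower barrier, by 2.8 kcal/mol.

The barriers in a conductor-like polarizable continuum model of toluene are 13.2 kcal/mol for the bromo member and 10.6 kcal/mol for the hydroxymethyl member: the hydroxymethyl member has the lower barrier, by 2.6 kcal/mol.

The bromo member's barrier moves by +0.9 kcal/mol from the gas phase to the conductor-like model of toluene, the hydroxymethyl member's by +1.1 kcal/mol; the hydroxymethyl member's barrier less the bromo member's makes a gap of -2.8 kcal/mol before the change and of -2.6 kcal/mol after, a move of 0.2 kcal/mol.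

Among 50 counted pairs that 50 reactions of the class form, by size, the median move is 0.3 kcal/mol for a barrier and 0.3 kcal/mol for a gap, and eight gaps of ten move by 0.6 kcal/mol or less; 22 of the pairs have a gap that is called in the gas phase: in the conductor-like model of toluene the order is kept in 16 of these, turned round in none and too close to call in 6; this pair is one of those counted.

Turning to a further pair of the class, carry the gap over from the gas phase to the conductor-like model of toluene unchanged and allow 0.6 kcal/mol, which covers eight cases of ten; a barrier by itself moves by 0.3 kcal/mol in the median, no further than a gap (0.3 kcal/mol); none of these numbers says how accurate the continuum model is.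

This pair's own move of the gap, 0.2 kcal/mol, lies within the 0.6 kcal/mol that covers eight cases of ten; the pair's order holds: the hydroxymethyl member has the lower barrier in the gas phase and in the conductor-like model of toluene.

How often such an estimate holds was counted on some computed cases of the class; for further cases it may hold less often.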